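`O=[c:2]1[o:5][n:8][c:7](-[c:1]2ccc(Br)nc2)[o:3]1`

Mark four bonds with me, C1-N8, C1-C7, N8-O5 and C2-O3, on this reaction: `O=[c:2]1[o:5][n:8][c:7](-[c:1]2ccc(Br)nc2)[o:3]1>>O=[C:2]=[O:5].Brc1cc[c:1]([N:8]=[C:7]=[O:3])cn1`. The step drawn here, read from left to right, is a loss of carbon dioxide from a dioxazolone to an isocyanate (the Lossen type).

Start on the left. What do you have there? You have a five-membered ring, and you can walk round it from the carbonyl carbon C2: O5, N8, C7, O3, and back to C2. This ring carries two things. C2 bears a carbonyl oxygen outside the ring, and that oxygen has no label. C7 bears a pyridine ring, attached through its carbon C1.

Now go to the right. What has become of those atoms? There are two molecules. Carbon dioxide holds C2, O5 and the unlabelled oxygen. The other molecule keeps the pyridine ring, and C1 now carries a chain of three atoms: N8, C7 and O3, in that sequence.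

So which bonds take you from left to right? Only one bond forms, C1-N8. Three bonds break. C1-C7 breaks, so the pyridine ring has changed its point of attachment, from C7 to N8. N8-O5 breaks as well, and so does C2-O3, and with those two gone the five-membered ring is open and the carbon dioxide unit is separate. Two further bonds remain in place and change their order: C7-O3 rises to a double bond, and O5-C2 rises to a double bond. All of this belongs to the same step as drawn.

What sits at the reacting atoms? Look at C1 closely. It is a ring carbon of the pyridine and carries no hydrogen. Its two ring neighbours are carbons with one hydrogen each, and one of them is bonded to the ring nitrogen. The bromine stands on the ring carbon next to that nitrogen, three bonds from C1 whichever way round you count, which places it para to C1. C7 and N8 carry no hydrogen, and neither does C2. You will find no formal charge on any atom of the three species.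

At B3LYP-D3(BJ)/def2-SVP in the gas phase: electronic energies, counted from the minimum at the reactant end of the path; a bond's progress is the share made of its change in Wiberg bond order between the path's two ends. The barrier comes to 41.7 kcal/mol, the reaction energy to -47.1 kcal/mol. The saddle point has C1-N8 at 2.16 Å (bond order 0.15), C1-C7 at 1.52 Å (bond order 0.86), N8-O5 at 1.92 Å (bond order 0.36) and C2-O3 at 2.20 Å (bond order 0.16). 45%: so far, on the mean, the four forming and breaking bonds have come at the saddle point; over 255 steps of the class, computed alike, the median is 45%, and the middle eight tenths run from 44% to 46%: this step lies at that median. Of these steps the half with a reaction energy of -46.1 kcal/mol or under has its saddle points at a median of 45%, the other half at 45%: within a point of each other: in this class the two halves do not part; this step is of the more downhill half. Its class beside two others computed alike, in the order of their median reaction energies; each gives that median and the median of how far the bonds have come at the saddle points: this step's class, 255 steps: -46.1 kcal/mol, 45%; a 1,3-dipolar cycloaddition of a nitrile oxide to an imine, 43 steps: -33.2 kcal/mol, 24%; a Diels-Alder reaction of an azine with an alkene, 221 steps: -6.9 kcal/mol, 42%. Within one point of the median of this step's class: there lie eight of ten or more of its steps, and so much a next step of the class has to allow for. At the more reliable ωB97M-V/def2-TZVP the median reaction energy for the Diels-Alder reaction of an azine with an alkene would be about -13 kcal/mol in place of -6.9 kcal/mol.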